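Let us begin with the drawing, before any energy: `COC[N:6]=[N+:2]=[N-:9].c1coc([C:1]#[CH:3])c1>>COC[n:6]1[n:2][n:9][c:1](-c2ccco2)[cH:3]1`. What sits where? On the left stands `COC[N:6]=[N+:2]=[N-:9]`, with a methoxymethyl group on N6, the end nitrogen of a chain of three nitrogens, N2 in the middle and N9 at the other end. Its partner is `[CH:3]#[C:1]c1ccco1`, with a furan ring on C1 of the triple bond and a hydrogen on C3. Two bonds form, N6-C3 and N9-C1, and a five-membered ring closes.

Now the one change. Replace the methoxymethyl group by a vinyl group and you have `C=C[N:6]=[N+:2]=[N-:9]`, with the same furan partner. Where does the change sit? On N6 itself, an atom that gains a bond in this step. The other new bond, N9-C1, lies at the opposite end of the nitrogen chain from the group.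

You have three questions to put, then. What happens to the barrier? Does N6-C3, the bond on the changed atom, stand differently from N9-C1 at the transition state? And where does each reaction end?

Take the barrier. The setting, unless another is named: electronic energy, ωB97M-V/def2-TZVP//B3LYP-D3(BJ)/def2-SVP, the gas phase, with a barrier measured from the separated molecules. The calculation finds that going from the vinyl member to the methoxymethyl member lowers the barrier in electronic energy above the separated molecules at ωB97M-V/def2-TZVP//B3LYP-D3(BJ)/def2-SVP in the gas phase by 1.5 kcal/mol, from 19.3 kcal/mol to 17.8 kcal/mol.

Now look inside each transition state. Bond orders are Wiberg bond orders in the IAO basis, at B3LYP-D3(BJ)/def2-SVP. Start at N6-C3, the bond on the atom that carries the group, and hold it against N9-C1. How far has each come with the methoxymethyl group in place? There, N6-C3 and N9-C1 are about equally far along at the transition state of the methoxymethyl member. And with the vinyl group on N6? Here, N6-C3 and N9-C1 are about equally far along at the transition state of the vinyl member. Set side by side, the two members are about the same in the mean share of their change in bond order that the two forming bonds have made, the share of its change in bond order that N6-C3 has made, the share of its change in bond order that N9-C1 has made and the synchronicity, all at the transition state.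

Where on the path do these saddle points stand? The transition state is early in both members.

What about the other end of the step, the finished ring? In the calculation, the reaction energy in electronic energy between the separate, relaxed molecules of the two sides at ωB97M-V/def2-TZVP//B3LYP-D3(BJ)/def2-SVP in the gas phase for the methoxymethyl member, -76.3 kcal/mol, is lower than that for the vinyl member, -74.3 kcal/mol.

Computed at the geometry's own level, the barrier in electronic energy above the separated molecules at B3LYP-D3(BJ)/def2-SVP in the gas phase for the vinyl member, 13.3 kcal/mol, is higher than that for the methoxymethyl member, 12.2 kcal/mol.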